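`COC(=O)[CH:2]=[N+:1]=[N-:5].CN(C)[CH:7]=[CH2:4]`

The ester group sits on C2 of the diazo compound in `COC(=O)[CH:2]=[N+:1]=[N-:5].CN(C)[CH:7]=[CH2:4]>>COC(=O)[C@H:2]1[N:1]=[N:5][CH2:4][C@H:7]1N(C)C`, right next to the nitrogen pair N1 and N5, and the dimethylamino group sits on C7 of the alkene. Each of these two carbons also carries one hydrogen. The other alkene carbon, C4, is a bare methylene end with two hydrogens and no group on it. As drawn, the diazo compound `COC(=O)[CH:2]=[N+:1]=[N-:5]` offers a chain of three atoms, C2, N1 and N5, with a formal plus on N1 and a formal minus on N5, and the alkene `[CH2:4]=[CH:7]N(C)C` offers two atoms, C7 and C4. The new bond C2-C7 joins the carbon with the ester to the carbon with the amino group, and the new bond N5-C4 joins the end nitrogen to the methylene end. So the product `COC(=O)[C@H:2]1[N:1]=[N:5][CH2:4][C@H:7]1N(C)C` is a five-membered ring of C2, N1, N5, C4 and C7. The ring keeps both nitrogens, joined by a double bond as drawn, and neither carries a formal charge. No atom leaves and no hydrogen moves, so the whole job is ring building. C2 and C7 each end up with four different groups, and the product is drawn with two stereocentres. At the saddle point the reacting atoms form a ring of five atoms, and the calculation labels the ester's carbonyl group s-cis to the reacting C2-N1 double bond beside it. How high is the barrier to this one step?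

No structure was relaxed in a solvent: each number there rests on single points at the gas-phase geometries and is set against the gas phase; energies are electronic, at B3LYP-D3(BJ)/def2-SVP, the barrier counted from the complex of the two partners; 0.5 kcal/mol or less counts as about the same. In the calculation, closing this ring takes a barrier of 24.6 kcal/mol in the gas phase. In acetonitrile the conductor-like model lowers the barrier by 1.7 kcal/mol and SMD lowers it by 1.7 kcal/mol. In toluene the conductor-like model lowers the barrier by 0.9 kcal/mol and SMD lowers it by 0.6 kcal/mol. Of the two solvents in the conductor-like model, acetonitrile gives the lower barrier, by 0.8 kcal/mol. By charge is meant the IAO charge. The labelled atoms are C2 with its ester group, N1 and N5 of the diazo unit, and C7 and C4 of the alkene; at them C2-C7 forms, N5-C4 forms, C2-N1 drops to a single bond, C7-C4 drops to a single bond, and N1-N5 is drawn as a double bond on both sides of the arrow. At the transition state the labelled atoms bear 0.32 e less charge, signs aside, than at the reactant end of the path. In every 100 steps computed alike whose labelled atoms bear over 0.10 e less charge, signs aside, at the transition state, acetonitrile in the conductor-like model lowers the barrier in 31, raises it in 33 and leaves it about the same in 36: this step belongs to the 31 with the lower barrier; in SMD acetonitrile lowers this step's barrier.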